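Which bonds have to be made and broken in `C/[C:6](N)=[CH:4]/[CH:9]=[C:7](\C)N>>C[C:6]1(N)[CH:4]=[CH:9][C:7]1(C)N`, and how far does the barrier of a step like this one depend on the kind of calculation?

The steps classed with this one are steps that start from one molecule, taken from a public data set and computed anew; they share one pattern of bonds with it: a carbon-carbon bond forms, a carbon-carbon single bond becomes a double bond and two carbon-carbon double bonds become single bonds. The sorting looks at the changing bonds and at which of them share an atom, at nothing beyond in the molecule; the members hold up to 10 non-hydrogen atoms.

The reactant is an open chain of four carbons, running C6, C4, C9, C7, with a double bond at each end and a single bond in the middle. C6 bears a methyl group and an amino group, and C7 also bears a methyl group and an amino group. C4 and C9 each carry one hydrogen. The bond to make is C7-C6, which joins the two ends of the chain. No bond breaks outright in this step. C7-C9 drops to a single bond, C6-C4 drops to a single bond, and C9-C4 rises to a double bond. At the saddle point the reacting atoms form a ring of four atoms.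

The product is a cyclobutene. Its new four-membered ring carries one double bond, and C6 and C7 each now bear four non-hydrogen neighbours: a methyl group, an amino group and two ring carbons.

Counted from the minimum at the reactant end of the path: electronic energies, gas phase, geometries from B3LYP-D3(BJ)/def2-SVP throughout. At M06-2X/def2-TZVP this step's barrier is 49.4 kcal/mol, at ωB97M-V/def2-TZVP 48.0 kcal/mol: a move by -1.4 kcal/mol. Over 388 steps of the class, computed alike, that change has a median of -1.5 kcal/mol; its middle eight tenths run from -1.9 kcal/mol to -1.1 kcal/mol: this step lies inside that span. A next step of this class computed alike: its barrier at M06-2X/def2-TZVP plus the class's median, give or take 0.4 kcal/mol, is what to expect at ωB97M-V/def2-TZVP: it held in eight of ten or more of these steps. With nothing added this step's barriers at M06-2X/def2-TZVP and at ωB97M-V/def2-TZVP lie 1.4 kcal/mol apart; with the median added the sum reads 47.9 kcal/mol and misses by 0.1 kcal/mol: within the allowance. This step is one of the 388 steps counted.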